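`C[Si](C)(C)[N:2]=[N+:6]=[N-:7].COC(=O)[CH:5]=[CH2:3]>>COC(=O)[C@@H:5]1[N:2]([Si](C)(C)C)[N:6]=[N:7][CH2:3]1`

`C[Si](C)(C)[N:2]=[N+:6]=[N-:7].COC[CH:5]=[CH2:3]>>COC[C@H:5]1[N:2]([Si](C)(C)C)[N:6]=[N:7][CH2:3]1`

As drawn, from left to right, either reaction is a 1,3-dipolar cycloaddition of an azide to an alkene.

Trimethylsilyl azide is the partner in both reactions: a chain of three nitrogens, N2, N6 and N7, with the silicon and its three methyl groups on N2. The other partner in each is a terminal alkene with the double bond C5-C3, where C3 is the unsubstituted methylene end and C5 carries one hydrogen and one group. The bond changes are shared by both members. N2-C5 forms and N7-C3 forms, joining the two end nitrogens of the azide to the two alkene carbons. N2-N6 drops to a single bond and C5-C3 drops to a single bond; as drawn, no bond breaks outright. The one change is the group on C5, so it stands directly on an atom of a new bond. In the methoxycarbonyl member the alkene is methyl acrylate, and C5 bears an ester group through its carbonyl carbon. In the methoxymethyl member the alkene is allyl methyl ether, and C5 bears a methylene group carrying a methoxy oxygen. Each product is a ring of five atoms, C5, N2, N6, N7 and C3, with a nitrogen-nitrogen double bond between N6 and N7, the silyl group on N2 and the varied group on C5.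

No structure is optimised anew for the other kind of energy: geometries and harmonic frequencies are those of B3LYP-D3(BJ)/def2-SVP; a gap is called only where it is larger than 1.0 kcal/mol; the numbers compared are barriers at B3LYP-D3(BJ)/def2-SVP in the gas phase; either member's barrier starts from the separated molecules; a free energy here means 298.15 K and an ideal gas at 1 atm for every molecule; at the saddle point the two molecules move as one: of two molecules' translation and rotation only one molecule's is left, and the free energy counts that loss where the electronic energy does not.

In electronic energy, the methoxycarbonyl member has a barrier of 12.0 kcal/mol and the methoxymethyl member one of 16.5 kcal/mol: the methoxycarbonyl member has the lower barrier, by 4.5 kcal/mol.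

The methoxycarbonyl member comes to a barrier of 27.2 kcal/mol in free energy, the methoxymethyl member to one of 30.1 kcal/mol, a gap of 2.9 kcal/mol with the methoxycarbonyl member as the lower.

The methoxycarbonyl member's barrier moves by +15.2 kcal/mol from electronic energy to free energy, the methoxymethyl member's by +13.6 kcal/mol; the gap, the methoxymethyl member's barrier less the methoxycarbonyl member's, goes from +4.5 kcal/mol to +2.9 kcal/mol: a move of 1.6 kcal/mol.

Over 490 counted pairs, made of 505 reactions of this class, a single barrier moves by a median of 13.8 kcal/mol, the gap of a pair by a median of 0.5 kcal/mol, signs left aside; eight of ten gaps stay within 1.0 kcal/mol; the order that is called in electronic energy, in 278 pairs, stands in free energy in 222, is turned round in none and is too close to call in 56; the count takes in this pair too.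

As for a further pair of this class, the gap in free energy is estimated as the gap in electronic energy, plus or minus 1.0 kcal/mol in eight cases of ten; a barrier by itself moves by 13.8 kcal/mol in the median, at least twice as far as a gap (0.5 kcal/mol); these numbers leave aside how near the harmonic treatment comes to the truth.

For this pair the gap's move is 1.6 kcal/mol: beyond the 1.0 kcal/mol that covers eight cases of ten; the methoxycarbonyl member has the lower barrier in electronic energy and in free energy alike: the order holds.

How often such an estimate holds was counted on some computed cases of the class; for further cases it may hold less often.

With the geometries unchanged, a better level, ωB97M-V/def2-TZVP, gives electronic barriers of 19.1 kcal/mol for the methoxycarbonyl member and 22.1 kcal/mol for the methoxymethyl member.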